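In `Clc1cccc([C:4]#[N+:5][O-:2])c1` the carbon C4 carries a meta-chlorophenyl ring on one side and the linear unit of N5 and O2 on the other, with a formal positive charge on N5 and a formal negative charge on O2. Its partner `C[C:3]1=[CH:9]C1` is a three-membered ring whose double bond C9-C3 bears a methyl group on C3 and a hydrogen on C9. In the product `C[C@@:3]12C[C@@H:9]1[C:4](c1cccc(Cl)c1)=[N:5][O:2]2` the bond C4-C9 forms and the bond O2-C3 forms, so that the oxygen ends on the methyl-bearing carbon and the aryl-bearing carbon ends on the carbon with the hydrogen. C4-N5 drops to a double bond, and C9-C3 drops to a single bond that the three-membered ring shares with the newly made ring. At the saddle point the reacting atoms form a ring of five atoms.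

All stationary points of this step were optimised at B3LYP-D3(BJ)/def2-SVP, and every other level enters as a single point on those structures. Two questions are then open. How high is the barrier of this addition? By how much does that number differ among the levels applied to it? For the convention, the level is B3LYP-D3(BJ)/def2-SVP in the gas phase and the energies are given in electronic energy, unless something else is named; a barrier is counted from the separated molecules.

The shifts come before the barriers themselves, beginning with the two levels that share a basis set of their own. For the first of them, in electronic energy in the gas phase, the change from B3LYP-D3(BJ)/def2-SVP to B3LYP/6-31G(d)//B3LYP-D3(BJ)/def2-SVP raises the barrier, counted from the separated molecules, by 5.5 kcal/mol. With the dispersion-corrected counterpart, in electronic energy in the gas phase, the change from B3LYP-D3(BJ)/def2-SVP to B3LYP-D3(BJ)/6-31G(d)//B3LYP-D3(BJ)/def2-SVP lowers the barrier, counted from the separated molecules, by 1.3 kcal/mol. For the remaining level, in electronic energy in the gas phase, the change from B3LYP-D3(BJ)/def2-SVP to PBE0-D3(BJ)/def2-SVP//B3LYP-D3(BJ)/def2-SVP moves the barrier, counted from the separated molecules, by 0.5 kcal/mol, which counts as about the same.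

What these shifts refer to is a barrier in electronic energy above the separated molecules at B3LYP-D3(BJ)/def2-SVP in the gas phase that comes to 5.5 kcal/mol. In the same order as above, the single points yield a barrier in electronic energy above the separated molecules at B3LYP/6-31G(d)//B3LYP-D3(BJ)/def2-SVP in the gas phase that comes to 10.9 kcal/mol. Next stands a barrier in electronic energy above the separated molecules at B3LYP-D3(BJ)/6-31G(d)//B3LYP-D3(BJ)/def2-SVP in the gas phase that comes to 4.2 kcal/mol. The series of barriers closes with a barrier in electronic energy above the separated molecules at PBE0-D3(BJ)/def2-SVP//B3LYP-D3(BJ)/def2-SVP in the gas phase that comes to 6.0 kcal/mol.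

How does the energy of the product side compare with that of the two separate reactants? At the geometry's own level the calculation finds a reaction energy in electronic energy between the separate, relaxed molecules of the two sides at B3LYP-D3(BJ)/def2-SVP in the gas phase that comes to -69.2 kcal/mol. The corresponding single points provide a reaction energy in electronic energy between the separate, relaxed molecules of the two sides at B3LYP/6-31G(d)//B3LYP-D3(BJ)/def2-SVP in the gas phase that comes to -65.9 kcal/mol. Then comes a reaction energy in electronic energy between the separate, relaxed molecules of the two sides at B3LYP-D3(BJ)/6-31G(d)//B3LYP-D3(BJ)/def2-SVP in the gas phase that comes to -72.7 kcal/mol. The last entry is a reaction energy in electronic energy between the separate, relaxed molecules of the two sides at PBE0-D3(BJ)/def2-SVP//B3LYP-D3(BJ)/def2-SVP in the gas phase that comes to -76.1 kcal/mol.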